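Which bonds change in the step `CC[N+:7](=[CH2:3])[O-:8].CC(C)(Br)[CH:2]=[O:6]>>CC[N:7]1[CH2:3][O:6][C@H:2](C(C)(C)Br)[O:8]1`, how far have they come at the transition state, and how high is its barrier?

Two bonds have to form, C3-O6 and O8-C2. In the same step, C3-N7 drops to a single bond, and O6-C2 drops to a single bond. The step drawn here, read from left to right, is a 1,3-dipolar cycloaddition of a nitrone to a carbonyl group.

Partner A is `[CH2:3]=[N+:7]([O-:8])CC`, which bears C3, N7 and O8, and partner B is `CC(C)(Br)[CH:2]=[O:6]`, which bears C2 and O6. In partner A, N7 carries the formal positive charge and an ethyl group, O8 carries the formal negative charge, and C3 is a methylene end. In partner B, C2 is the carbonyl carbon; it bears one hydrogen and is joined to a carbon that holds a bromine and two methyl groups. The product is a ring of five atoms, running N7, C3, O6, C2, O8 and back to N7, and the formal charges of partner A are gone from it.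

Does the path stop at an intermediate on its way to that ring? The path runs in one stage. The transition state is exo, and the reacting atoms form a ring of five atoms. How long are the forming bonds there? The optimised structure has lengths of 1.94 Å for C3-O6 and 1.82 Å for O8-C2 at the transition state. The ring of the product closes with a C3-O6 distance of 1.43 Å at the product end of the path and an O8-C2 distance of 1.44 Å.

How far has each bond come? Here by bond order is meant the Wiberg bond order in the IAO basis, at B3LYP-D3(BJ)/def2-SVP. The saddle point carries a bond order of 0.39 for C3-O6 at the transition state and a bond order of 0.52 for O8-C2. C3-O6 has made 41% of its change in bond order, and O8-C2 has made 54% of its change in bond order. Among the bonds already drawn in the partners, the same structure has a bond order of 1.43 for C3-N7, a bond order of 1.39 for O6-C2 and a bond order of 1.09 for N7-O8. Where does this place the saddle point between the two ends? The two forming bonds have made 48% of their change in bond order on average, and the saddle point is central.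

Which partner's HOMO faces the other's LUMO across the smaller gap? The gap from the HOMO of partner B to the LUMO of partner A at B3LYP-D3(BJ)/def2-SVP, 6.6 eV, is larger than the gap from the HOMO of partner A to the LUMO of partner B at B3LYP-D3(BJ)/def2-SVP, 4.5 eV.

Now the energies: energies are given in electronic energy at ωB97M-V/def2-TZVP//B3LYP-D3(BJ)/def2-SVP in the gas phase, unless something else is named, and a barrier is counted from the complex of the two partners. How high is the climb? The calculation gives a barrier in electronic energy above the complex of the two partners at ωB97M-V/def2-TZVP//B3LYP-D3(BJ)/def2-SVP in the gas phase that comes to 13.0 kcal/mol.

What does it cost to bend each partner into its shape at the saddle point? The electronic distortion energy of partner B at B3LYP-D3(BJ)/def2-SVP in the gas phase, 15.6 kcal/mol, is smaller than that of partner A, 20.3 kcal/mol. Against that cost stands the attraction of the two bent partners: the 20.3 kcal/mol of electronic energy to distort partner A, the 15.6 kcal/mol of electronic energy to distort partner B and the electronic interaction energy of -33.6 kcal/mol between them add up to the barrier of 2.3 kcal/mol in electronic energy above the separated molecules at B3LYP-D3(BJ)/def2-SVP in the gas phase.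

Where does the step end? For the closed ring, the calculation arrives at a -13.0 kcal/mol reaction energy in electronic energy between the minima at the two ends of the path at ωB97M-V/def2-TZVP//B3LYP-D3(BJ)/def2-SVP in the gas phase.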